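`O=[C:9](O)[NH2:7].[H]/N=[N:4]\[CH:8]=O`

Each of the two reacting carbons sits in a carbonyl group and holds one nitrogen. C9 also carries a hydroxyl group, and its nitrogen N7 belongs to an amino group with two hydrogens. C8 also carries a hydrogen, and its nitrogen N4 is one end of a nitrogen-nitrogen double bond whose other end bears a hydrogen. Neither molecule has a formal charge. The reaction as drawn is `O=[C:9](O)[NH2:7].[H]/N=[N:4]\[CH:8]=O>>[H]/N=[N:4]\[C:9](=O)O.O=[CH:8][NH2:7]`.

Which bonds must change? The two carbons swap their nitrogens. C9-N4 forms and N7-C8 forms, while C9-N7 breaks and C8-N4 breaks. The carbonyl oxygens, the hydroxyl group and the nitrogen-nitrogen double bond stay as drawn on both sides. The atoms C9, N7, C8 and N4 make up a ring of four atoms at the transition state.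

How costly should such an exchange be? The forecaster reasoned that making two bonds and breaking two in this ring would be the main expense of the step. The forecaster argued that no charge and no proton relay would soften the ring. The forecaster guessed a figure for the barrier from that expense.

Which bond should give way, and in what sequence? The forecaster judged N7 the better nucleophile and C8 the better electrophile. It expected N7 to add to C8, and it expected C8-N4 to weaken as that happened. N4 was thought to hold an acyl group poorly. The forecaster reasoned that C9-N7 would resist until N4 had begun to approach C9. It concluded that C8-N4 would give way before C9-N7.

Would the motion come as one piece? The forecaster pictured two stages across one saddle. The formyl transfer should come in the first stage, and the carboxyl carbon should follow in the second.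

Where should the transition state stand? The forecaster expected bond breaking and bond making to be balanced at the saddle, so it expected a transition state near the middle of the path.

Now the calculation. For its energies, barriers are counted from the complex of the two partners; unless something else is named they are given in electronic energy, in the gas phase, at B3LYP-D3(BJ)/def2-SVP. For its bonds, by bond order is meant the Wiberg bond order in the IAO basis.

What is there to look at near the reactant end? Four distances matter, those of the bonds that form and those of the bonds that break, each with its bond order. 1% into the stretch of the path in which the bonds change, the electronic energy at B3LYP-D3(BJ)/def2-SVP in the gas phase stands at 10.0 kcal/mol above the complex of the two partners; C9-N4 is 2.60 Å long (bond order 0.01), N7-C8 is 2.23 Å long (0.14), C9-N7 is 1.38 Å long (1.09), C8-N4 is 1.53 Å long (0.90).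

Where on the path does the top lie? The transition state lies at 52% of the stretch of the path in which the bonds change. On where the saddle point stands, the blind forecast that the transition state would be central holds: judged by how far the bond changes have come, the transition state is central.

How high is that top? The calculation gives a barrier of 59.2 kcal/mol in electronic energy above the complex of the two partners at B3LYP-D3(BJ)/def2-SVP in the gas phase. Beside it stands a barrier of 64.3 kcal/mol in electronic energy above the complex of the two partners at ωB97M-V/def2-TZVP//B3LYP-D3(BJ)/def2-SVP in the gas phase. The blind forecast of 44.0 kcal/mol for the barrier in electronic energy above the complex of the two partners at B3LYP-D3(BJ)/def2-SVP in the gas phase came out 15.2 kcal/mol too low.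

Which bond has moved on the most at that point? C8-N4 is further along than N7-C8 at the transition state, and N7-C8 is further along than C9-N7 at the transition state.

Do the four bonds change together or one after the other? The marks to compare are the places on the path where each bond is midway through its change. At C8, C8-N4 reaches half of its change at 34% of the stretch of the path in which the bonds change, and N7-C8 reaches half of its change at 35% of that stretch. At C9, C9-N7 reaches half of its change at 59% of that stretch, and C9-N4 reaches half of its change at 57% of that stretch. Along the path C9-N4 and C9-N7 change together. The sequence of the two breaking bonds: the blind forecast that C8-N4 would change before C9-N7 along the path holds: along the path C9-N7 lags behind C8-N4. The forecast that the path would run in two stages does not hold: along the path the bonds change in one stage.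

What stands at the other side of the stretch? The same four bonds are the ones to read there. 99% into the stretch of the path in which the bonds change, the electronic energy at B3LYP-D3(BJ)/def2-SVP in the gas phase stands at 7.0 kcal/mol above the complex of the two partners; C9-N4 is 1.47 Å long (bond order 0.95), N7-C8 is 1.36 Å long (1.21), C9-N7 is 2.49 Å long (0.04), C8-N4 is 2.69 Å long (0.01). The point at 99% of that stretch is not the path's end: its energy stands 15.5 kcal/mol above the minimum at the product end of the path. The step as a whole has a reaction energy of -8.5 kcal/mol in electronic energy between the minima at the two ends of the path at B3LYP-D3(BJ)/def2-SVP in the gas phase.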